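Question: for the addition of `C[C-:9]=[NH2+:6]` to `N[C:8]#[C:3]O`, describe how the bonds change along the reaction path, where the transition state lies, and how high the barrier is.

The bonds change within a ring of five atoms: C9, N6, H6, C8 and C3. Two of the ring's links are present in the first reactant, written with labels as `C[C-:9]=[NH2+:6]`. There C9 carries the formal negative charge and a methyl group, and it is doubly bonded to N6, which carries the formal positive charge and two hydrogen atoms, one of them H6. A third link lies in the second reactant, `N[C:8]#[C:3]O`, where C8 and C3 are joined by a triple bond; C8 bears the amino group and C3 bears the hydroxyl group. The remaining two links of the ring are the ones that are made. C3-C9 forms and joins the two carbon skeletons. C8-H6 forms and puts the hydrogen on the carbon next to the amino group. To supply that hydrogen, N6-H6 breaks. The bond C3-C8 drops to a double bond. The product is `[H]/[N:6]=[C:9](C)/[C:3](O)=[CH:8]/N`, an open chain in which N6 keeps one hydrogen and its double bond to C9.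

The drawn structures leave three things open. Where on the path does the transition state lie? Does the hydrogen leave N6 as it arrives at C8, or does one of these events precede the other? How high is the barrier?

Two conventions come in at this stage. For the energies, barriers are counted from the complex of the two partners; unless something else is named they are given in electronic energy, in the gas phase, at B3LYP-D3(BJ)/def2-SVP. For the bonds, bond orders are Wiberg bond orders in the IAO basis.

The walk starts from the reactant end, and the thing to look at near the top of the climb is the position of H6 between its two partners, along with the gap between C3 and C9. The calculation gives the following for the summit region: 26% into the stretch of the path in which the bonds change, the electronic energy at B3LYP-D3(BJ)/def2-SVP in the gas phase stands at 26.1 kcal/mol above the complex of the two partners; C3-C9 is 2.24 Å long (bond order 0.33), C8-H6 is 1.84 Å long (0.14), N6-H6 is 1.08 Å long (0.73). As for the location of the saddle point itself, the transition state lies at 23% of the stretch of the path in which the bonds change. Its height comes out of the calculation as a barrier of 26.2 kcal/mol in electronic energy above the complex of the two partners at B3LYP-D3(BJ)/def2-SVP in the gas phase. A single-point energy on the same geometry yields a barrier of 26.8 kcal/mol in electronic energy above the complex of the two partners at ωB97M-V/def2-TZVP//B3LYP-D3(BJ)/def2-SVP in the gas phase.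

Next comes the question of the hydrogen. H6 has one bond to give up and one to take on, and both involve the same atom moving across the ring. On their sequence the calculation finds that along the path N6-H6 and C8-H6 change together.

What remains is the product end of the path. The things to look at there are whether the carbon-carbon link has the length of an ordinary single bond, where H6 has come to rest, and where the energy stands relative to the starting complex. At the end of the walk the calculation gives this state of the molecule: 100% into the stretch of the path in which the bonds change, the electronic energy at B3LYP-D3(BJ)/def2-SVP in the gas phase stands at -54.1 kcal/mol above the complex of the two partners; C3-C9 is 1.54 Å long (bond order 1.04), C8-H6 is 1.09 Å long (0.87), N6-H6 is 1.90 Å long (0.05).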